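Let us start with the bonds: in `COc1cccc([C:6]2=[CH:9][CH:1]=[CH:3][C@H:8]2[SiH3:5])c1>>COc1cccc([C:6]2=[CH:8][C@H:3]([SiH3:5])[CH:1]=[CH:9]2)c1`, Si5-C3 forms and Si5-C8 breaks. We read the ring off the board. C6, C9, C1, C3 and C8 make a five-membered carbon ring, C6 carries the methoxyphenyl group, and the silyl group stands on C8. C3 is a direct neighbour of C8, so the silyl group ends up on the next ring atom. The double bonds of the ring change places as well. C8-C6 rises to a double bond, and so does C1-C9. C3-C1 drops to a single bond, and C9-C6 drops to a single bond too. The step drawn here, read from left to right, is a [1,5]-sigmatropic shift of a silyl group around a cyclopentadiene ring.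

Now we want numbers for this one saddle point. The saddle point and the minima on both sides are optimised at B3LYP-D3(BJ)/def2-SVP, and every other level in front of us is a single point on those geometries. Barriers are counted from the reactant at its lowest located minimum; unless something else is named they are given in electronic energy, in the gas phase, at B3LYP-D3(BJ)/def2-SVP. Two questions go on the board. How high is the barrier at the geometry's own level? And how far does the number differ when we keep the geometries and change the level?

We take the differences before the barriers themselves, going through the levels one functional after another. To begin, in electronic energy in the gas phase, the change from B3LYP-D3(BJ)/def2-SVP to B3LYP/6-31G(d)//B3LYP-D3(BJ)/def2-SVP moves the barrier, counted from the reactant at its lowest located minimum, by 0.5 kcal/mol, which counts as about the same. Next, in electronic energy in the gas phase, the change from B3LYP-D3(BJ)/def2-SVP to M06-2X/6-311+G(d,p)//B3LYP-D3(BJ)/def2-SVP lowers the barrier, counted from the reactant at its lowest located minimum, by 2.2 kcal/mol. With that functional on the other basis set, in electronic energy in the gas phase, the change from B3LYP-D3(BJ)/def2-SVP to M06-2X/def2-TZVP//B3LYP-D3(BJ)/def2-SVP lowers the barrier, counted from the reactant at its lowest located minimum, by 3.0 kcal/mol. The remaining functional completes the round: in electronic energy in the gas phase, the change from B3LYP-D3(BJ)/def2-SVP to ωB97X-D/6-311+G(d,p)//B3LYP-D3(BJ)/def2-SVP moves the barrier, counted from the reactant at its lowest located minimum, by 0.4 kcal/mol, which counts as about the same.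

Now the barriers themselves, in the same order of levels, with the geometry's own level at the head. With the saddle point and the minima on both sides kept as optimised at B3LYP-D3(BJ)/def2-SVP, the barrier in electronic energy above the reactant at its lowest located minimum in the gas phase comes to 14.8 kcal/mol at B3LYP-D3(BJ)/def2-SVP, 14.3 kcal/mol at B3LYP/6-31G(d), 12.6 kcal/mol at M06-2X/6-311+G(d,p), 11.8 kcal/mol at M06-2X/def2-TZVP and 14.4 kcal/mol at ωB97X-D/6-311+G(d,p).

What separates the two ends of the step, `COc1cccc(C2=CC=C[C@H]2[SiH3])c1` and `COc1cccc(C2=C[C@H]([SiH3])C=C2)c1`? We go through the levels in the same order. The geometry's own level assigns the step a reaction energy of 1.8 kcal/mol in electronic energy between the separate, relaxed molecules of the two sides at B3LYP-D3(BJ)/def2-SVP in the gas phase. Beside it stands a reaction energy of 0.1 kcal/mol in electronic energy between the separate, relaxed molecules of the two sides at B3LYP/6-31G(d)//B3LYP-D3(BJ)/def2-SVP in the gas phase. Then come a reaction energy of 1.3 kcal/mol in electronic energy between the separate, relaxed molecules of the two sides at M06-2X/6-311+G(d,p)//B3LYP-D3(BJ)/def2-SVP in the gas phase and a reaction energy of 1.1 kcal/mol in electronic energy between the separate, relaxed molecules of the two sides at M06-2X/def2-TZVP//B3LYP-D3(BJ)/def2-SVP in the gas phase. The round closes with a reaction energy of 1.0 kcal/mol in electronic energy between the separate, relaxed molecules of the two sides at ωB97X-D/6-311+G(d,p)//B3LYP-D3(BJ)/def2-SVP in the gas phase.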